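Start with what sits at the reacting atoms as drawn: `O=c1o[cH:5][cH:9][cH:7][cH:3]1.CC(=O)N(C)[C:8](C)=[CH2:2]>>CC(=O)N(C)[C@:8]1(C)[C@@H:3]2C(=O)O[C@@H:5]([CH:9]=[CH:7]2)[CH2:2]1`.

The step drawn here, read from left to right, is a Diels-Alder reaction of a 2-pyrone with an alkene.

In the pyrone `O=c1[cH:3][cH:7][cH:9][cH:5]o1` the ring holds six atoms: the ring oxygen, the carbonyl carbon and four carbons with one hydrogen each. C5 is bonded to the ring oxygen, C3 to the carbonyl carbon, and C9 and C7 lie between those two. Neither C3 nor C5 carries a substituent beyond that ring neighbour and its hydrogen. In the alkene `[CH2:2]=[C:8](C)N(C)C(C)=O` the double bond joins C8 and C2. C2 is a plain methylene end. C8 carries a methyl group and the amide nitrogen, and that nitrogen in turn bears a methyl group and an acetyl group.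

Two bonds form, C3-C8 and C5-C2: the carbon beside the carbonyl carbon meets the carbon with the nitrogen, and the carbon beside the ring oxygen meets the methylene end. C8-C2 drops to a single bond. Written with double bonds at C3-C7 and C9-C5, the pyrone ring changes in three places: C3-C7 drops to a single bond, C9-C5 drops to a single bond, and C7-C9 rises to a double bond.

The product `CC(=O)N(C)[C@@:8]1(C)[CH2:2][C@@H:5]2[CH:9]=[CH:7][C@H:3]1C(=O)O2` has a new six-membered carbon ring, C3, C8, C2, C5, C9 and C7, with the lactone unit of carbonyl carbon and ring oxygen left as a bridge between C3 and C5. C8 now bears the methyl group, the amide nitrogen, C3 and C2, with no hydrogen on it. C3 and C5 each keep their hydrogen.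

Barriers from the separated molecules, in electronic energy, in the gas phase, on geometries optimised at B3LYP-D3(BJ)/def2-SVP.

At M06-2X/def2-TZVP this step's barrier is 17.1 kcal/mol, at ωB97M-V/def2-TZVP 18.8 kcal/mol: a move by +1.7 kcal/mol.

For that change the class's median is 0.0 kcal/mol over 36 steps computed alike; eight of ten lie between -0.4 kcal/mol and +0.5 kcal/mol; this step lies over the upper end of that span.

A small median move, 0.0 kcal/mol: what counts on a next step of this class computed alike is the allowance, 0.5 kcal/mol around the barrier at M06-2X/def2-TZVP with the median added: it held in eight of ten or more of these steps.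

This step's own sum, 17.1 kcal/mol, misses its barrier at ωB97M-V/def2-TZVP by 1.7 kcal/mol: more than the allowance; with nothing added the two barriers lie 1.7 kcal/mol apart; this step is itself among the 36 steps counted.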